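The problem concerns the fragmentation `C/[C:5](=[CH:7]/[O:9]N)[C:2](C)(C)N>>C[C:2](C)(N)[O:9]N.C[C:5]#[CH:7]`, in which the reactant `C/[C:5](=[CH:7]/[O:9]N)[C:2](C)(C)N` gives `C[C:2](C)(N)[O:9]N` and `[CH:7]#[C:5]C`. How high is the barrier, and what are the C2-O9, C2-C5 and C7-O9 distances at the transition state? The answer is wanted in the following convention. Bond orders (Wiberg, IAO basis) and IAO charges are ours, at B3LYP-D3(BJ)/def2-SVP on the geometries of the RGD1 data set. The saddle point and the energies are that set's own: electronic energies at B3LYP-D3/TZVP in the gas phase, each side as the set optimised it, each molecule on its own. The set assigned the saddle point to this reaction with a trained classifier, and it reports no path followed from it at a DFT level.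

The solution begins with the drawn structures. In the reactant C2 is bonded to C5, and O9 is bonded to C7, the other carbon of the double bond. In the products C2-O9 is a new bond, C2-C5 is lost and C7-O9 is lost, while C5 and C7 are drawn with a triple bond. The reacting atoms form a ring of four atoms at the transition state.

From the structures alone, the forecaster reasoned that a closed-shell four-centre elimination has poor orbital overlap and should break two strong bonds to unsaturated carbon, so that a very high barrier would be the rule. It reasoned further that C2 is tertiary and bears an amino group, so that it could take on cationic character and bring the barrier down somewhat. The forecaster expected the vinyl carbon-oxygen bond to be substantially stretched at the saddle point. The new bond from C2 to oxygen should, in the forecaster's view, still be long there.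

The geometry comes next. The optimised saddle point has lengths of 3.30 Å for C2-O9 and 3.01 Å for C2-C5 and 1.43 Å for C7-O9 at the transition state. On the new bond: the forecast of 2.20 Å for C2-O9 was 1.10 Å too short. The forecast of 1.95 Å for C7-O9 was 0.52 Å too long. The bond orders address how far each bond has changed: C2-C5 has made 95% of its change in bond order, and C7-O9 has made 7% of its change in bond order. For the remaining bond, C2-O9 has made 4% of its change in bond order.

The energies complete the case. The calculation places the saddle point at a barrier of 66.1 kcal/mol above the reactant. As to that height, the blind forecast of 85.0 kcal/mol for the barrier was 18.9 kcal/mol too high. The two sides of the reaction differ by a 27.4 kcal/mol reaction energy. The back reaction has a reverse barrier above the separate products that comes to 38.7 kcal/mol.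

In short: a barrier of 66.1 kcal/mol above the reactant at B3LYP-D3/TZVP; C2-O9 at 3.30 Å and C2-C5 at 3.01 Å and C7-O9 at 1.43 Å at the transition state.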